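Here is the step as drawn, and I want you to start with the groups on and next to its reacting atoms: `C[C:8]([CH3:9])=[C:5](C)[N-:3][N+:2]#[C:7]C1CC1>>C[C:8](=[CH2:9])/[C:5](C)=[N:3]\[N:2]=[CH:7]\C1CC1`. The step drawn here, read from left to right, is a [1,6] shift of hydrogen from a methyl group, cis to the dipole on the far carbon of the vinyl group, to the nitrile carbon of an N-vinyl nitrile imine, giving an azine. This shift is one of two rival steps of this nitrile imine, and this calculation does not show it to beat the other, ring closure to a 4H-pyrazole. What sits at the atom that receives the hydrogen? C7 carries a cyclopropyl ring and, on the left, no hydrogen. It is triple-bonded to N2, which has a formal plus charge, and the neighbouring N3 has a formal minus charge. What sits at the atom that gives the hydrogen up? C9 is a methyl carbon on C8, and H9 is one of its three hydrogens. C8 carries a second methyl group and is double-bonded to C5, and C5 bears a third methyl group. What stands on the right? One neutral molecule, with no formal charges anywhere. Which bond is new? H9-C7 forms, giving C7 a hydrogen. Which bond is gone? H9-C9 breaks, leaving C9 a methylene end. And the bonds in between? C9-C8 rises to a double bond, C8-C5 drops to a single bond, and C5-N3 rises to a double bond. N2-C7 is triple on the left and double on the right. Throughout this class one molecule becomes another; everything here is at B3LYP-D3(BJ)/def2-SVP in the gas phase, the geometries and harmonic frequencies too; the two reaction energies told here are taken between the reactant and the product, each at its lowest located minimum, as the product side's energy less the reactant side's; ideal gases, 1 atm for each species, 298.15 K: so the free energies are defined; the entropy term is the step's change of entropy times minus the temperature, and entropy that is lost gives that term a plus sign. This step's reaction energy is -19.3 kcal/mol in electronic energy and -19.1 kcal/mol in free energy: a correction of +0.2 kcal/mol. By itself the entropy term is +0.3 kcal/mol: no molecule is gained or lost, so almost none of the free motion becomes vibration, or vibration free motion; the rest of the correction, -0.1 kcal/mol, is zero-point energy and thermal enthalpy. Whatever the class, over 17,607 computed steps in which one molecule becomes another, the largest with 26 non-hydrogen atoms, the correction has a median of +0.1 kcal/mol, and four in five lie between -1.6 kcal/mol and +3.1 kcal/mol; so the rule by the count of molecules reads, for a step of no known class: its electronic reaction energy unchanged, with 3.0 kcal/mol as the margin. For the 99 steps counted in this class alone the correction has a median of +1.4 kcal/mol and spans +0.6 kcal/mol to +2.5 kcal/mol in four cases of five; this step lies under that range. On a further step of the class the estimate of the reaction energy in free energy is its electronic reaction energy plus 1.4 kcal/mol, with a margin of 1.1 kcal/mol, that range's farthest reach from its median, which covers at least four in five of the counted steps; both margins are on the correction between the two kinds of energy, neither on the level's own error; a class whose margin is over half of its median (1.1 kcal/mol on 1.4 kcal/mol) settles the correction's sign in four cases of five and leaves its size between +0.6 kcal/mol and +2.5 kcal/mol: the sign carries over, the amount does not. Worked on this step, the rule by the count of molecules keeps -19.3 kcal/mol; the calculation has -19.1 kcal/mol; the two lie 0.2 kcal/mol apart, inside the count's margin of 3.0 kcal/mol. Worked with the class's median, -19.3 kcal/mol plus 1.4 kcal/mol comes to -17.9 kcal/mol, which lies 1.2 kcal/mol from the computed -19.1 kcal/mol, outside the class's margin of 1.1 kcal/mol; the nearer estimate is the one by the count of molecules. For steps of this kind the more reliable ωB97M-V/def2-TZVP puts the electronic reaction energy about 7 kcal/mol lower than B3LYP-D3(BJ)/def2-SVP does, which would make it about -26 kcal/mol for this step.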